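An acetyl group on an enol oxygen, a methyl ketone and an isobutyl group are what the left-hand structure brings to the reacting atoms: `CC(C)C/[C:6](=[CH:4]/[O:5][C:1](C)=O)[C:2](C)=[O:3]>>CC(C)C/[C:6]([CH:4]=[O:5])=[C:2](\C)[O:3][C:1](C)=O`. As drawn, from left to right, this step is a 1,5-shift of an acyl group between the two oxygens of an enol ester of a 1,3-dicarbonyl compound.

Start with the carbon skeleton of the reactant. C6 carries no hydrogen: its three neighbours are C4, C2 and the methylene carbon of the isobutyl group. C4 is the other end of the carbon-carbon double bond, and it bears one hydrogen and O5. O5 is the enol oxygen, and it holds the acetyl group through C1. That carbon has a methyl group and a carbonyl oxygen of its own. C2 is the ketone carbon, with a methyl group and a double bond to O3. Three carbons, C2, C6 and C4, lie between O3 and O5. As drawn, O5 and C2 stand on the same side of the C6-C4 double bond, and the isobutyl group stands on the opposite side.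

The reactant and the product are isomers. The isobutyl group, both methyl groups, the hydrogen on C4 and the carbonyl oxygen on C1 keep their bonds as drawn. C1 changes its partner: O5-C1 breaks and O3-C1 forms. Four further bonds change their order. C4-O5 rises to a double bond and C6-C4 drops to a single bond. C2-C6 rises to a double bond and O3-C2 drops to a single bond.

The product is `C[C:1](=O)[O:3]/[C:2](C)=[C:6](\[CH:4]=[O:5])CC(C)C`. New in it is an aldehyde group at C4, with O5 as its carbonyl oxygen. Also new is an enol acetate at C2, which now bears O3 with the acetyl group, its methyl group and a double bond to C6.

In this class one molecule passes through the saddle point; level, geometries and harmonic frequencies: B3LYP-D3(BJ)/def2-SVP; an ideal gas, 298.15 K, 1 atm; barriers count from the reactant at its lowest located minimum. The Gibbs free energy of activation is the electronic barrier plus the changes in zero-point energy and thermal enthalpy, plus the entropy term, which is minus the temperature times the change in entropy. The barrier goes from 16.6 kcal/mol in electronic energy to 17.1 kcal/mol in free energy: by +0.5 kcal/mol. One molecule keeps its translation and nearly all its rotation: the entropy term alone comes to +1.8 kcal/mol. 213 reactions counted for the class: a median correction of +0.7 kcal/mol, four in five between -0.2 kcal/mol and +1.6 kcal/mol; here it lies inside that range. A margin of 0.9 kcal/mol around the electronic barrier plus 0.7 kcal/mol took in at least four in five of these reactions: keep it for a further reaction. 16.6 kcal/mol plus 0.7 kcal/mol makes 17.3 kcal/mol; computed: 17.1 kcal/mol; the gap, 0.2 kcal/mol, lies inside the margin.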